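A: Our organic partner is a ketone, shown here with the ruthenium complex it meets: `COc1ccccc1[C@H]1CCc2c(OC)cccc2[C:1]1=[O:5].[RuH:3]<-1<-2<-3<-4<-56(<-[c]7([cH]1[c]5([cH]2[c]3([cH]74)C)C)C)<-[NH:4](CC[O]6)C>>COc1ccccc1[C@H]1CCc2c(OC)cccc2[C@H:1]1[OH:5].[Ru:3]<-1<-2<-3<-4<-56([O]CC[N:4]6C)<-[cH]6[c]1([cH]2[c]3([cH]4[c]65C)C)C`
C1 carries O5 by a double bond and sits in a six-membered ring fused to an aromatic ring bearing a methoxy group, and the ring carbon bonded to C1 holds a methoxyphenyl group. Neither C1 nor O5 has any bond to the ruthenium complex in the drawing.

B: And what sits on the metal?

A: The ligands of Ru3 at the start include mesitylene and an amino alkoxide. Ru3 also holds H3 as a hydride, and N4 holds H4 and a methyl group. Arrows mark ligand atoms that lend electrons to the metal, and arrows from neighbouring carbons stand for one side-on hold.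

B: What does the step do to them?

A: The step is the reduction of a carbonyl group by a ruthenium hydride and the amine bound beside it. In the drawing C1-H3 and O5-H4 form, and Ru3-H3 and N4-H4 break. In the product form C1 is an alcohol carbon, still in its six-membered ring, with a defined configuration, and Ru3 keeps its ring ligand, its oxygen and N4. OrbMol v2 (a neural network potential) gave energies and structures. At the start and at the end the two molecules lie together as a single complex. The aromatic ring on C1 faces the ring ligand of Ru3, and the opposite arrangement was not computed.

B: The forecaster had the structures, the type of step, the method and a remark on the start, but no number. The forecaster judged the hydride on Ru3 strongly pushed by the electron-rich arene and by the alkoxide oxygen, which could donate a lone pair to the metal. It reasoned that the fairly acidic H4 already held O5 by a hydrogen bond in the starting minimum, leaving the ketone pre-organised for a concerted, asynchronous, cyclic transfer with hydride ahead of proton. It weighed the conjugation lost at C1 and the crowding from the neighbouring carbon against a stabilising contact between the aromatic ring on C1 and the arene on the metal, and it expected a modest barrier from an already bound complex. It pictured the product as an unsaturated metal amido species holding the alcohol by a hydrogen bond, with nitrogen and alkoxide donation making up part of the lost electron count. It still expected a mildly uphill step, reasoning that the metal gave up a good hydride bond and that conjugation was sacrificed. From that it judged the saddle point moderately advanced, with the bond from Ru3 to H3 stretched only modestly and H3 shared with a long contact to carbon.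

A: OrbMol v2 was fitted to ωB97M-V/def2-TZVPD, and a small network trained at this level on similar steps corrected its electronic energies. Electronic energies hold no zero-point energy, and a hydrogen moves in this step. Gas-phase electronic energy is meant, measured from the first minimum. The calculation found a climb of 17.2 kcal/mol to the saddle point. Only one starting conformer and arrangement of the partners was followed.

B: The guess for the barrier, 10.0 kcal/mol, lay 7.2 kcal/mol too low. And the overall energy?

A: Counted from the start, the final form is 5.3 kcal/mol higher.

B: The guess for the end minus the start, 4.0 kcal/mol, lay 1.3 kcal/mol too low. What does the transition state look like?

A: At the transition state the hydride lies nearer to carbon than to the metal but still bridges both, and the proton is on the move. C1-H3 reads 1.20 Å at the saddle point, and Ru3-H3 stands at 2.01 Å at the transition state.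

B: On C1-H3 in the transition structure the forecaster named 1.60 Å, which is 0.40 Å too long. The forecast of 1.72 Å for Ru3-H3 at the transition state proved 0.29 Å too short. And the proton?

A: O5-H4 is 1.42 Å at the transition state, while N4-H4 is 1.13 Å at the saddle. The angle N4-H4-O5 is 171° in the transition state, and at the transition state the angle Ru3-H3-C1 comes to 154°. O5-C1 stands at 1.33 Å in the transition state, and Ru3-N4 measures 2.13 Å in the transition structure.

B: What remains open?

A: No bond lengths are given for the start and the end, as too few were checked. The path runs through to the alcohol, and it is less sure that no ion pair, with the hydride alone moved, lies on the way behind a saddle point of its own.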